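`c1c(Cl)ccc(N2C(=O)/[C:1](=[CH:3]\[N:6]3[CH2:2][CH2:5][N:8]([CH3:7])[CH2:9][CH2:4]3)C(C)=N2)c1`

Start with what sits next to the moving part: N6 carries the methine C3, double-bonded to C1 of a pyrazolone ring that bears a carbonyl, a methyl group and a chlorophenyl group, and N8 carries the methyl C7. Here is the molecule: `c1c(Cl)ccc(N2C(=O)/[C:1](=[CH:3]\[N:6]3[CH2:2][CH2:5][N:8]([CH3:7])[CH2:9][CH2:4]3)C(C)=N2)c1`. The atoms that move run C4-C9-N8-C5-C2-N6. What does that ring do? The step is a piperazine ring passing out of its chair. C7 on N8 is axial in the starting chair. Both energies and geometries were produced by OrbMol v2, which is a neural network potential.

A forecaster studied this drawing and began with the methyl C7, judging that its gauche contacts with axial ring hydrogens kept this chair above the equatorial one and that leaving the chair would release part of that strain. N6 did not look like an ordinary amine nitrogen to the forecaster, who pictured its lone pair pushed through the C3 alkene into the ring carbonyl, leaving N6 nearly flat and the exocyclic bond with partial double character. That flattened the chair at that end and asked for less torsional change around N6, which the forecaster took to lower the barrier against a saturated carbocycle. The conjugated arm was expected to stay almost planar as a spectator, making small adjustments to keep overlap and to ease contact with the hydrogens on C2 and C4. N8 seemed free to pyramidalise and shift, and carbon-nitrogen torsions seemed softer than carbon-carbon ones, which again helped. The forecaster pictured the top as a half-chair-like form with eclipsing across C2-C5 or C4-C9. For the end of the step, the forecaster took the penalty of a normal twist-boat and subtracted the axial strain, with allowance for the flat N6.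

What are the end points? The two minima are a chair and a twist-boat. Whether this chair is the lower of the ring's two chairs was not computed. How tall is the barrier? Gas-phase electronic energy is meant, measured from the starting form, unless noted. The climb reaches a saddle point 7.3 kcal/mol above the start in electronic energy. The barrier is that of a single starting conformer. For the barrier in electronic energy the forecast was 8.0 kcal/mol, 0.7 kcal/mol too high. Add the thermal terms and you arrive at a barrier of 7.2 kcal/mol in free energy at 298 K, low modes treated after Grimme. And the end of the step? The step ends 4.4 kcal/mol above its start in electronic energy. The forecast of 3.0 kcal/mol for the end minus the start in electronic energy was 1.4 kcal/mol too low. The free energy of the step at 298 K comes to 4.4 kcal/mol. What do the nitrogens do along the way? At the top of the barrier the sum of the three bond angles at N8 comes to 336°; it is about 335° in the chair and about 335° in the twist-boat. In the chair the angle sum at N6 is about 360°, at the top of the barrier 360°, in the twist-boat about 360°. The tilt about C3-N6, counted from flat, measures about 10° at the top of the barrier. The potential approximates ωB97M-V/def2-TZVPD. The same profile holds 2.9 kcal/mol in electronic energy for the reverse step. The opposite chair lies beyond this step and was not calculated.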